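The bonds to be made and broken carry their labels in this reaction: `C[CH2:9][C@@H:5]1[C@@H]2C[C@@H]2[O:4]1>>C1[C@@H]2[C@H]1[O+:4]=[C-:5]2.C[CH3:9]`. A class means here the same pattern of bonds that form, break or change their order, between the same elements; its members are steps of two public data sets, computed anew.

C9-H5 has to be made, C5-H5 and C9-C5 have to be broken, and C5-O4, a single bond in the starting material, rises to a double bond. The starting material is a bicyclic ether. A four-membered ring, an oxetane, is built from C5, O4 and two ring-fusion carbons. It shares the bond between those two carbons with a cyclopropane, whose third corner is a methylene group. C5 is the ring carbon next to oxygen, and it bears H5 and an ethyl group, attached through C9. C9 is the methylene carbon of that ethyl group, with a methyl group at its far end. O4 carries no substituent: its two bonds run to C5 and to one of the fusion carbons. The other fusion carbon is the remaining ring neighbour of C5. Nothing else is attached to the skeleton. Both bonds to be broken start at C5, and C9-H5 joins the two atoms that C5 gives up. H5 leaves C5 and lands on C9, and the ethyl group leaves the ring as ethane. At the saddle point three of the four named atoms form a ring, and a bond that changes lies outside it. In the bicyclic product, C5 bears no hydrogen and no ethyl group; it carries a formal negative charge, and O4 carries a formal positive charge, across the double bond between them.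

Gas phase, electronic energies, barriers from the minimum at the reactant end of the path; the geometries come from B3LYP-D3(BJ)/def2-SVP. +0.1 kcal/mol: by so much this step's barrier moves from M06-2X/def2-TZVP, 91.4 kcal/mol, to ωB97M-V/def2-TZVP, 91.5 kcal/mol. In its class, 223 steps computed alike, the same change comes to -0.8 kcal/mol in the median and to between -2.2 kcal/mol and -0.2 kcal/mol in eight of ten: this step lies over the upper end of that span. A next step of this class computed alike: its barrier at M06-2X/def2-TZVP plus the class's median, give or take 1.4 kcal/mol, is what to expect at ωB97M-V/def2-TZVP: it held in eight of ten or more of these steps. On this step itself 91.4 kcal/mol with the median added gives 90.6 kcal/mol, 0.9 kcal/mol from the 91.5 kcal/mol at ωB97M-V/def2-TZVP: within that allowance; the allowance is the longer of the span's two sides, so a step beyond the span's nearer end can still lie within the allowance; taken as it is, the barrier at M06-2X/def2-TZVP misses that at ωB97M-V/def2-TZVP by 0.1 kcal/mol; this step is itself among the 223 steps counted.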